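The forecaster could see the two drawn structures, the bonds that change, the method and the medium. It could see no energy, no distance and no bond order from the calculation itself.

The starting material is `CC1=CN=C(C)CC1=O`, a six-membered ring that contains one nitrogen and a ketone. With labels it reads `C[C:5]1=[N:3][CH:7]=[C:6](C)C(=O)C1`. C5 carries a methyl group and is drawn with a double bond to N3. N3 is singly bonded to C7, and C7 is drawn with a double bond to C6, which carries the other methyl group and sits next to the ketone carbon. The product is `C[C:5]12CC(=O)[C:6]1(C)[CH:7]=[N:3]2`. In it C5-C6 forms across the ring, so the six-membered ring becomes two fused four-membered rings. C5-N3 drops to a single bond, C7-N3 rises to a double bond, and C6-C7 drops to a single bond. The four reacting atoms C5, N3, C7 and C6 make up one of the small rings, and the ketone lies in the other.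

The forecaster reasoned that a four-electron ring closure locked inside a six-membered ring could not twist into the allowed motion. It reasoned that the transition state would therefore be effectively forbidden and would lie very high in energy. The forecaster pictured the two fused small rings of the product as costly, so the step was expected to run strongly against the energy gradient. The forecaster argued that the methyl groups on C5 and C6 would get in each other's way across the new bond, and that they would give no electronic help. The forecaster judged that the ketone next to C6 would do nothing for the bond formation. The forecaster inferred that the costly product should push the saddle point toward the product side. It thought that the new bond at the saddle point should already look like a stretched single bond.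

Now to what the calculation gives, beginning with the geometry. The saddle point has a single imaginary frequency of 360i cm-1, and the path runs in one stage. At that point the calculation finds C5-C6 measuring 2.06 Å at the transition state, to be set beside C5-C6 measuring 1.59 Å at the product end of the path. On this distance: the blind forecast of 2.10 Å for C5-C6 at the transition state came out 0.04 Å too long, which counts as a hit.

The height of the climb comes next, and a convention is needed for it: unless something else is named, an energy here is an electronic energy at M06-2X/def2-TZVP on geometries from B3LYP-D3(BJ)/def2-SVP in the gas phase, and a barrier is counted from the minimum at the reactant end of the path. The calculation gives a barrier of 55.8 kcal/mol in electronic energy above the minimum at the reactant end of the path at M06-2X/def2-TZVP//B3LYP-D3(BJ)/def2-SVP in the gas phase. On the barrier: the blind forecast of 70.0 kcal/mol for the barrier in electronic energy above the minimum at the reactant end of the path at M06-2X/def2-TZVP//B3LYP-D3(BJ)/def2-SVP in the gas phase came out 14.2 kcal/mol too high. For the whole step the calculation gives a reaction energy in electronic energy between the minima at the two ends of the path at M06-2X/def2-TZVP//B3LYP-D3(BJ)/def2-SVP in the gas phase that comes to 38.5 kcal/mol.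

The remaining question is where along the way the saddle point stands. A word on terms: by bond order is meant the Wiberg bond order in the IAO basis, by charge the IAO charge, at B3LYP-D3(BJ)/def2-SVP. The calculation shows C5-C6 with a bond order of 0.49 at the transition state and C5-N3 with a bond order of 1.10. Around the rest of the four-atom ring it shows C7-N3 with a bond order of 1.80 and C6-C7 with a bond order of 1.08. For the new bond, C5-C6 has covered 48% of the way to its product bond order. On the position of the transition state: the blind forecast that the transition state would be late does not hold: the saddle point is central.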